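`CO[C:2]1=[C:1]([N+](=O)[O-])[CH2:6][N:4]=[N:9][CH2:8]1>>CO[C:2]([C:1]([N+](=O)[O-])=[CH2:6])=[CH2:8].[N:4]#[N:9]`

`CO[C:2]1=[C:1](c2ccccn2)[CH2:6][N:4]=[N:9][CH2:8]1>>CO[C:2]([C:1](c1ccccn1)=[CH2:6])=[CH2:8].[N:4]#[N:9]`

Each of the two reactions drawn here, read from left to right, is a retro-Diels-Alder loss of dinitrogen from a 3,6-dihydropyridazine to a diene.

The single change between the two structures is the group on C1: the nitro member has a nitro group there, bonded through its nitrogen atom, and the 2-pyridyl member has a pyridine ring, bonded through the ring carbon next to the ring nitrogen. Everything else is common to both. Each reactant is a six-membered ring of four carbon atoms and two neighbouring nitrogen atoms. Round the ring run C1, C2, C8, N9, N4 and C6, with double bonds C1-C2 and N4-N9 and with methylene groups at C6 and C8. C2 carries a methoxy group. In both reactions C6-N4 breaks and C8-N9 breaks. Of the remaining ring bonds, C6-C1 rises to a double bond, C2-C8 rises to a double bond, C1-C2 drops to a single bond and N9-N4 rises to a triple bond. C1 keeps the same three neighbours, and the changed group therefore sits on an atom next to C6, which loses its bond to N4. The products are dinitrogen, made of N4 and N9, and an open-chain diene with double bonds C6-C1 and C2-C8, which carries the methoxy group on C2 and the changed group on C1.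

A barrier means, for both members, the height above the reactant at its lowest located minimum; gaps of 1.0 kcal/mol or less are left uncalled; the numbers compared are electronic energies at B3LYP-D3(BJ)/def2-SVP; each structure is the one optimised in the gas phase, with the solvent model added by a single-point calculation. For the nitro member the barrier in the gas phase is 9.4 kcal/mol, for the 2-pyridyl member it is 10.5 kcal/mol; between the two lies a gap of 1.1 kcal/mol, the nitro member being the lower. The barriers in a conductor-like polarizable continuum model of toluene are 11.0 kcal/mol for the nitro member and 11.9 kcal/mol for the 2-pyridyl member; the gap, 0.9 kcal/mol, is too close to call. The nitro member's barrier moves by +1.6 kcal/mol from the gas phase to the conductor-like model of toluene, the 2-pyridyl member's by +1.4 kcal/mol; the gap between the two, counted as the 2-pyridyl member's barrier less the nitro member's, changes from +1.1 kcal/mol to +0.9 kcal/mol, by 0.2 kcal/mol. For the 315 pairs counted in this class, which 253 reactions make up, the median size of a barrier's move is 1.1 kcal/mol, that of a gap's move 0.2 kcal/mol; 0.4 kcal/mol or less is the move of eight gaps in ten; of the 144 pairs with a called gap in the gas phase the order is the same in the conductor-like model of toluene for 127, the other way round for none and too close to call for 17; this pair is among those counted. With a further pair of the class in view, carry the gap over from the gas phase to the conductor-like model of toluene unchanged and allow 0.4 kcal/mol, which covers eight cases of ten; against a gap's 0.2 kcal/mol, a barrier's own median move is 1.1 kcal/mol: twice as much or more; how true the continuum model is lies outside these numbers. Here the gap moves by 0.2 kcal/mol, which is within the allowance of 0.4 kcal/mol; and the order that is called in the gas phase cannot be called in the conductor-like model of toluene.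

How often such an estimate holds was counted on some computed cases of the class; for further cases it may hold less often.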